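In `Cl[c:8]1[cH:4][cH:9][cH:7]o1` the chlorine sits on C8, next to the ring oxygen, and C7 on the other side of that oxygen carries a hydrogen. In `O=C/[CH:6]=[CH:2]/C(F)(F)F` the double bond C6-C2 bears the aldehyde group on C6 and the trifluoromethyl group on C2. The product `O=C[C@@H:6]1[C@@H:2](C(F)(F)F)[C@@H:7]2[CH:9]=[CH:4][C@@:8]1(Cl)O2` shows what must happen: C8-C6 forms and C7-C2 forms, C4-C9 rises to a double bond, and C6-C2, C8-C4 and C7-C9 drop to single bonds. The reacting atoms close a ring of six atoms at the transition state, in the endo arrangement, with the aldehyde's carbonyl group s-cis to the double bond C6-C2.

The forecaster reasoned that the aldehyde and trifluoromethyl groups both draw electrons from the alkene and should make the addition easier than that of a furan with a plain alkene. For the reaction energy it reasoned that the trade of two pi bonds for two sigma bonds should release energy. The forecaster thought that the loss of the furan's cyclic stabilisation and the cost of the oxygen-bridged frame would take away part of that release.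

A convention is needed before any energy is quoted: what follows is electronic energy at ωB97M-V/def2-TZVP on geometries from B3LYP-D3(BJ)/def2-SVP in the gas phase wherever nothing else is named, with each barrier counted from the separated molecules. For this saddle point the calculation finds a barrier in electronic energy above the separated molecules at ωB97M-V/def2-TZVP//B3LYP-D3(BJ)/def2-SVP in the gas phase that comes to 14.6 kcal/mol. On the height of the climb, the blind forecast of 18.0 kcal/mol for the barrier in electronic energy above the separated molecules at ωB97M-V/def2-TZVP//B3LYP-D3(BJ)/def2-SVP in the gas phase lies 3.4 kcal/mol over the calculated value. The two sides of the reaction are separated by a reaction energy of -19.0 kcal/mol in electronic energy between the separate, relaxed molecules of the two sides at ωB97M-V/def2-TZVP//B3LYP-D3(BJ)/def2-SVP in the gas phase. The blind forecast of -11.0 kcal/mol for the reaction energy in electronic energy between the separate, relaxed molecules of the two sides at ωB97M-V/def2-TZVP//B3LYP-D3(BJ)/def2-SVP in the gas phase lies 8.0 kcal/mol over the calculated value.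

The starting point of the count comes next. With the other zero, the same saddle point has a barrier in electronic energy above the complex of the two partners at ωB97M-V/def2-TZVP//B3LYP-D3(BJ)/def2-SVP in the gas phase that comes to 19.8 kcal/mol.

The level of theory is the second setting: on the geometries optimised at B3LYP-D3(BJ)/def2-SVP, the saddle point's and those of the minima on both sides, the barrier in electronic energy above the separated molecules in the gas phase comes to 8.9 kcal/mol at B3LYP-D3(BJ)/def2-SVP, 8.9 kcal/mol at B3LYP-D3(BJ)/6-31G(d), 10.3 kcal/mol at PBE0-D3(BJ)/def2-TZVP, 12.1 kcal/mol at ωB97X-D/def2-SVP and 14.6 kcal/mol at ωB97M-V/def2-TZVP. Against the geometry's own level, in electronic energy in the gas phase, the change from B3LYP-D3(BJ)/def2-SVP to ωB97X-D/def2-SVP//B3LYP-D3(BJ)/def2-SVP raises the barrier, counted from the separated molecules, by 3.2 kcal/mol. For the other triple-zeta level, in electronic energy in the gas phase, the change from B3LYP-D3(BJ)/def2-SVP to PBE0-D3(BJ)/def2-TZVP//B3LYP-D3(BJ)/def2-SVP raises the barrier, counted from the separated molecules, by 1.4 kcal/mol.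

The medium is the last setting. In the continuum picture of the polar solvent, going from the gas phase to the SMD (solvation model based on density) continuum model of acetonitrile at B3LYP-D3(BJ)/def2-SVP, in electronic energy, moves the barrier, counted from the separated molecules, by 0.4 kcal/mol, which counts as about the same. With the other solvent, going from the gas phase to the SMD (solvation model based on density) continuum model of toluene at B3LYP-D3(BJ)/def2-SVP, in electronic energy, moves the barrier, counted from the separated molecules, by 0.5 kcal/mol, which counts as about the same.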